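On the left side of `CC(C)[C:9](=[O:3])[N:1](C)[SiH:7](C)C>>CC(C)/[C:9]([O:3][SiH:7](C)C)=[N:1]\C`, a dimethylsilyl group sits on the nitrogen N1 and an isopropyl group sits on the carbonyl carbon C9.

As drawn, from left to right, this step is a 1,3-shift of a silyl group from nitrogen to oxygen.

What is the reactant? It is an amide of isobutyric acid whose nitrogen carries three groups: the carbonyl carbon C9, a methyl group and the silyl group. No hydrogen stands on N1. C9 bears the isopropyl group and N1, and it is double-bonded to O3, which has no other neighbour. Si7 has four neighbours: N1, two methyl groups and one hydrogen. Neither side of the reaction holds a ring or a formal charge.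

How are the reacting atoms linked? They form an open chain that runs from Si7 through N1 and C9 to O3. Si7 and O3 share no bond in the reactant, and two atoms, N1 and C9, stand between them.

Which bonds change? Si7-N1 breaks and Si7-O3 forms, so the silicon keeps four neighbours, with O3 in the place of N1. N1-C9 rises to a double bond. C9-O3 drops to a single bond.

What is new in the product? It is a silyl imidate. O3 now bears the dimethylsilyl group in addition to C9, and N1 bears the methyl group and a double bond to C9. The isopropyl group stays on C9, and the hydrogen and both methyl groups stay on Si7.

Both barriers are electronic energies in the gas phase, counted from the reactant at its lowest located minimum, on geometries from B3LYP-D3(BJ)/def2-SVP.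

The barrier of this step: 13.9 kcal/mol at B3LYP/def2-SVP; 14.9 kcal/mol at B3LYP-D3(BJ)/def2-SVP; the move, +1.0 kcal/mol. Among the 92 steps of its class computed alike the median move is +1.0 kcal/mol; between +0.5 kcal/mol and +1.4 kcal/mol lie eight of ten: this step lies inside that span. In eight of ten or more of these steps the class's median, added to the barrier at B3LYP/def2-SVP, gave the barrier at B3LYP-D3(BJ)/def2-SVP to within 0.5 kcal/mol: on a next step of the class computed alike allow for that much. On this step itself 13.9 kcal/mol with the median added gives 14.9 kcal/mol, 0.0 kcal/mol from the 14.9 kcal/mol at B3LYP-D3(BJ)/def2-SVP: within that allowance; taken as it is, the barrier at B3LYP/def2-SVP misses that at B3LYP-D3(BJ)/def2-SVP by 1.0 kcal/mol; this step is one of the 92 steps counted.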